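`FC(F)(F)[C:1]([CH:3]=[C:4]=[O:9])=[O:5].COC[CH:2]=[O:6]>>COC[C@@H:2]1[O:5][C:1](C(F)(F)F)=[CH:3][C:4](=[O:9])[O:6]1`

`FC(F)(F)[C:1]([CH:3]=[C:4]=[O:9])=[O:5].[CH2:2]=[O:6]>>FC(F)(F)[C:1]1=[CH:3][C:4](=[O:9])[O:6][CH2:2][O:5]1`

The pair shown is made of two reactions of a single class: from left to right as drawn, a [4+2] cycloaddition of an alpha-oxoketene with a carbonyl compound to a 1,3-dioxin-4-one each time.

The single change between the two structures lies on C2: where the methoxymethyl member carries a methoxymethyl group, the hydrogen member carries a hydrogen atom. On the left-hand side of each member stand two molecules. One is the same alpha-oxoketene in both, a chain in which C1 bears a trifluoromethyl group, is double-bonded to O5, and links through C3 to the ketene carbon C4, which ends in O9. The other is the carbonyl compound, with C2 double-bonded to O6: methoxyacetaldehyde in the methoxymethyl member, formaldehyde in the hydrogen member. On the right-hand side of each member stands one molecule, with a six-membered ring that holds two oxygen atoms. The right-hand side has two bonds that the left-hand side lacks: O5-C2 forms and C4-O6 forms. O5-C1 drops to a single bond, C2-O6 drops to a single bond, C3-C4 drops to a single bond, and C1-C3 rises to a double bond. The changed group stands on C2 on both sides, so it sits on an atom whose bonds change: on the carbonyl carbon at left, and at right on the ring carbon between O5 and O6.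

A reaction energy is, for both members, the difference between the separate, relaxed molecules of the two sides, left-hand side subtracted from right-hand side; lower means more negative or less positive, and a lower member is named only where the two differ by more than 1.0 kcal/mol; gas phase and electronic energy are common to the four reaction energies; at neither level is a structure relaxed again: reactants and products stand as optimised at B3LYP-D3(BJ)/def2-SVP.

At B3LYP/def2-SVP the reaction energy of the methoxymethyl member is -28.7 kcal/mol and that of the hydrogen member -31.4 kcal/mol, so that the hydrogen member lies 2.7 kcal/mol lower.

At B3LYP-D3(BJ)/def2-SVP the methoxymethyl member shows a reaction energy of -33.9 kcal/mol, the hydrogen member one of -35.2 kcal/mol; the two differ by 1.3 kcal/mol, with the hydrogen member the lower.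

The difference, the hydrogen member's reaction energy less the methoxymethyl member's, is itself a reaction energy: that of a formal exchange, the hydrogen member's reaction run forwards and the methoxymethyl member's run backwards.

Between B3LYP/def2-SVP and B3LYP-D3(BJ)/def2-SVP the shifts in reaction energy are -5.2 kcal/mol for the methoxymethyl member, -3.8 kcal/mol for the hydrogen member: the difference goes from -2.7 kcal/mol to -1.3 kcal/mol, a change of 1.4 kcal/mol.

For this class the count runs over 824 pairs, which draw on 468 reactions: 0.5 kcal/mol is the median size of a difference's change, 5.6 kcal/mol that of a reaction energy's shift; in eight pairs out of ten the change is 1.1 kcal/mol or less; for the 568 pairs that can be ranked at B3LYP/def2-SVP, the ranking at B3LYP-D3(BJ)/def2-SVP is the same in 499, reversed in 1 and too close to call in 68; this pair was itself counted.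

Given a further pair from this class, the difference at B3LYP/def2-SVP is kept as the estimate at B3LYP-D3(BJ)/def2-SVP, with 1.1 kcal/mol either way covering eight cases out of ten; of the 568 ranked pairs the ranking survives in 499; the 0.5 kcal/mol of a difference compares with 5.6 kcal/mol for a reaction energy on its own: at least double; whether either level is right in itself, these counts do not say.

For this pair the rule is off by 1.4 kcal/mol, a miss outside the 1.1 kcal/mol that covers eight pairs in ten; the ranking is the same both times: the hydrogen member lies lower at B3LYP/def2-SVP and at B3LYP-D3(BJ)/def2-SVP.

How often such an estimate holds was counted on some computed cases of the class; for further cases it may hold less often.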